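The bonds to be made in `[N-:9]=[N+:6]=[O:3].CCC(=O)/[CH:2]=[CH:8]/C>>CCC(=O)[C@H:2]1[N:9]=[N:6][O:3][C@@H:8]1C` are O3-C8 and N9-C2; none breaks outright, while O3-N6 and C8-C2 each drop to a single bond. The step drawn here, read from left to right, is a 1,3-dipolar cycloaddition of nitrous oxide to an alkene. Nitrous oxide on the left is a chain of three atoms, N9, N6 and O3, drawn with a formal negative charge on N9 and a formal positive charge on N6. Its partner is an open-chain ketone of six carbons, in which the double bond C8-C2 stands directly beside the carbonyl group and is drawn trans. C2 carries one hydrogen and the carbonyl carbon, which in turn bears an ethyl group. C8 carries one hydrogen and a methyl group. The right side is a single molecule without formal charges, built on a five-membered ring that runs C2, N9, N6, O3, C8 and closes through the bond between C8 and C2. In this ring, N9-N6 is drawn as a double bond. The ketone side chain sits on C2 and the methyl group on C8, and each of these two ring carbons now has a drawn configuration. Electronic energies in the gas phase are used throughout; reaction energies are differences between the separate, relaxed molecules of the two sides; both levels are run on one set of geometries, from B3LYP-D3(BJ)/def2-SVP. For this step the calculation gives a reaction energy of -8.0 kcal/mol at M06-2X/def2-TZVP and of -10.2 kcal/mol at ωB97M-V/def2-TZVP; the shift is -2.2 kcal/mol. Over 284 counted steps of this class, the median shift is -2.3 kcal/mol, with eight of ten between -2.9 kcal/mol and -1.8 kcal/mol; this step, one of those counted, lies inside that span. For a further step in this class, take 2.3 kcal/mol off the value at M06-2X/def2-TZVP, and the result estimates that step's reaction energy at ωB97M-V/def2-TZVP, with a margin of 0.6 kcal/mol, that span's farthest reach from its median; what the margin covers is the shift's spread among the counted steps, not the error of either level. On this step: -8.0 kcal/mol less 2.3 kcal/mol gives -10.3 kcal/mol; the value computed at ωB97M-V/def2-TZVP is -10.2 kcal/mol, 0.1 kcal/mol away, inside the margin; taken over unchanged, the value at M06-2X/def2-TZVP would lie 2.2 kcal/mol from the one at ωB97M-V/def2-TZVP.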